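What has to be made and what has to give way, atom by atom, in `Br[C:6]#[N+:3][O-:5].C=CCN1C(=O)[CH:7]=[CH:8]C1=O>>C=CCN1C(=O)[C@H:7]2[C:6](Br)=[N:3][O:5][C@H:8]2C1=O`?

The step drawn here, read from left to right, is a 1,3-dipolar cycloaddition of a nitrile oxide to an alkene.

Two bonds have to be made: C6-C7 and O5-C8. No bond breaks as drawn. C6-N3, a triple bond on the left, stands as a double bond on the right, and C7-C8 drops to a single bond. The left side holds two molecules. One is the nitrile oxide `[O-:5][N+:3]#[C:6]Br`: C6 bears bromine and is bonded to N3, which carries the formal positive charge, and N3 is bonded to O5, which carries the formal negative charge. The other is `C=CCN1C(=O)[CH:7]=[CH:8]C1=O`, a maleimide: a five-membered imide ring whose nitrogen bears an allyl group, with C7 and C8 as its two alkene carbons. Each of these carries one hydrogen and is bonded to a carbonyl carbon. The right side holds one neutral molecule, `C=CCN1C(=O)[C@H:7]2[C:6](Br)=[N:3][O:5][C@H:8]2C1=O`, with two rings that share C7-C8. The new five-membered ring runs through C7, C6, N3, O5 and C8; the other is the imide ring. C6 has bromine, C7 and N3 as its neighbours, and C7 and C8 are drawn as stereocentres.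

The comparison is of electronic energies in the gas phase; reaction energies are differences between the separate, relaxed molecules of the two sides; the geometries come from B3LYP-D3(BJ)/def2-SVP and stay the same at both levels. The reaction energy of this step is -48.9 kcal/mol at B3LYP-D3(BJ)/def2-SVP, -45.4 kcal/mol at B3LYP-D3(BJ)/def2-TZVP: a shift of +3.5 kcal/mol. Over 1,539 counted steps of this class, the median shift is +4.4 kcal/mol, with eight of ten between +3.3 kcal/mol and +5.6 kcal/mol; this step is among those counted and lies inside that span. For a further step in this class, add 4.4 kcal/mol to its reaction energy at B3LYP-D3(BJ)/def2-SVP to estimate the one at B3LYP-D3(BJ)/def2-TZVP, allowing 1.2 kcal/mol, that span's farthest reach from its median; what the margin covers is the shift's spread among the counted steps, not the error of either level. Worked on this step, -48.9 kcal/mol plus 4.4 kcal/mol makes -44.5 kcal/mol; the calculation at B3LYP-D3(BJ)/def2-TZVP has -45.4 kcal/mol, 0.9 kcal/mol away, inside the margin. This step's reaction energy is better taken from ωB97M-V/def2-TZVP, which on the same geometries gives -55.6 kcal/mol.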